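I look at the drawing: `CO[C:1]1=[N:9][C@H:7](C2CC2)[CH2:5]1>>CO[C:1](/[N:9]=[CH:7]/C1CC1)=[CH2:5]`. The reactant holds a four-membered ring. C1 carries a methoxy group. C7 carries a cyclopropyl group and one hydrogen. C5 is a methylene group lying between C1 and C7, and N9 links C7 to C1.

As drawn, from left to right, this step is a four-electron ring opening of a 1-azetine.

Now I list the changes. C5-C7 breaks, and it is the one bond lost. No new bond appears between atoms that were apart. C5-C1 rises to a double bond. N9-C7 rises to a double bond. C1-N9 drops to a single bond. That is my bookkeeping, and I stand by it.

Three things are open. How far has C5-C7 stretched at the transition state? How far have the other three bonds moved by then? Which end of the breaking bond takes up charge?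

I go to the saddle point. It has a single imaginary frequency of 569i cm-1. Next I take the breaking bond. The optimised structures give a C5-C7 distance of 1.57 Å at the reactant end of the path and a C5-C7 distance of 2.15 Å at the transition state.

A length alone is a poor gauge of progress, so I need a scale. Here, by bond order is meant the Wiberg bond order in the IAO basis, by charge the IAO charge, at B3LYP-D3(BJ)/def2-SVP. On that scale, C5-C7 stands at 47% of its change in bond order at the transition state, with a C5-C7 bond order of 0.55. The other three bonds carry a C5-C1 bond order of 1.27, an N9-C7 bond order of 1.28 and a C1-N9 bond order of 1.47.

Where does that place the saddle point between the two ends? The transition state is central. Is there any intermediate stop along the way? The path has a single stage.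

Now the charge question, one end of the bond at a time. I find C5 with a charge of -0.30 e at the reactant end of the path and C5 with a charge of -0.42 e at the transition state. The other end shows C7 with a charge of 0.03 e at the reactant end of the path and C7 with a charge of 0.08 e at the transition state.

That leaves the energy, and I fix the convention now. Throughout, unless something else is named, an energy here is an electronic energy at ωB97M-V/def2-TZVP on geometries from B3LYP-D3(BJ)/def2-SVP in the gas phase, and a barrier is counted from the minimum at the reactant end of the path. How high is the climb? The calculation gives a barrier of 35.6 kcal/mol in electronic energy above the minimum at the reactant end of the path at ωB97M-V/def2-TZVP//B3LYP-D3(BJ)/def2-SVP in the gas phase. Where does the step end, relative to where it began? The open-chain product `C=C(/N=C/C1CC1)OC` comes with a 5.2 kcal/mol reaction energy in electronic energy between the minima at the two ends of the path at ωB97M-V/def2-TZVP//B3LYP-D3(BJ)/def2-SVP in the gas phase.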